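`CO[C@H:2]1[CH:3]=[C:5](C=O)[C:7]1=O>>CO/[CH:2]=[CH:3]\[C:5](C=O)=[C:7]=O`

`CO[C@@H:2]1[CH:3]=[C:5](CC#N)[C:7]1=O>>CO/[CH:2]=[CH:3]\[C:5](CC#N)=[C:7]=O`

The two reactions shown share their class: either one, taken from left to right as drawn, is an electrocyclic ring opening of a cyclobutenone to a vinylketene.

What the two reactions share is the core of the drawing. On the left-hand side of both the formyl member and the cyanomethyl member stands a four-membered carbon ring made of C2, C3, C5 and C7. C7 is the ketone carbon, C5-C3 is the ring double bond, and C2 carries a methoxy group and one hydrogen. On the right-hand side of each stands an open chain, with the methoxy group at one end and the oxygen on C7 at the other. The bond changes are the same in both members. C7-C2 breaks, so the ring is gone. C3-C2 rises to a double bond, C7-C5 rises to a double bond, and C5-C3 drops to a single bond. The one group that differs sits on C5, an atom whose bonds change, on both sides of the arrow. In the formyl member it is a formyl group, with its carbonyl carbon bonded directly to C5. In the cyanomethyl member it is a cyanomethyl group, a methylene carbon on C5 that carries the cyano group.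

The structures of reactants and products were optimised once, at B3LYP-D3(BJ)/def2-SVP, and their harmonic frequencies come from that level too; either member's reaction energy is a difference between the reactant and the product, each at its lowest located minimum: right-hand side less left-hand side; only the kind of energy changes; level and medium stay B3LYP-D3(BJ)/def2-SVP and the gas phase; two reaction energies within 1.0 kcal/mol of each other are too close to call; otherwise the more negative one is named as the lower; the conditions behind a free energy are an ideal gas at 1 atm for each molecule, and 298.15 K.

In electronic energy the reaction energy of the formyl member is -19.8 kcal/mol and that of the cyanomethyl member -6.8 kcal/mol, so that the formyl member lies 13.0 kcal/mol lower.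

The formyl member's reaction energy in free energy amounts to -21.2 kcal/mol, the cyanomethyl member's to -7.1 kcal/mol: a difference of 14.1 kcal/mol, and the formyl member lies lower.

The difference, the cyanomethyl member's reaction energy less the formyl member's, is what a formal exchange would cost or give: the cyanomethyl member's reaction forwards together with the formyl member's backwards.

From electronic energy to free energy, -1.4 kcal/mol is the shift of the formyl member's reaction energy and -0.3 kcal/mol that of the cyanomethyl member's; that takes the difference from +13.0 kcal/mol to +14.1 kcal/mol: a change of 1.1 kcal/mol.

For this class the count runs over 275 pairs, which draw on 256 reactions: one reaction energy shifts by 2.0 kcal/mol and a pair's difference by 0.5 kcal/mol (median sizes); in eight pairs out of ten the difference changes by 1.0 kcal/mol at most; of 198 pairs with a lower member in electronic energy, that member is still the lower in free energy in 188, the other one in none, and the call is too close in 10; this pair is part of that count.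

On a further pair from this class, estimate the difference in free energy by the one in electronic energy; eight times out of ten the two lie within 1.0 kcal/mol; of the 198 ranked pairs the ranking survives in 188; single reaction energies are shifted at least twice as much, 2.0 kcal/mol against 0.5 kcal/mol in the median; whether the harmonic treatment is right in itself, these counts do not say.

Carried over unchanged, this pair's difference would be off by 1.1 kcal/mol, outside the 1.0 kcal/mol allowed; the ranking is the same both times: the formyl member lies lower in electronic energy and in free energy.

How often such an estimate holds was counted on some computed cases of the class; for further cases it may hold less often.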